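`CC(C)[N:6]=[N+:3]=[N-:1].Fc1cc(F)cc(C[C:4]#[CH:9])c1`

The one position that varies in this series is the group on N6, and four groups are tried there: isopropyl, cyanomethyl, allyl and methyl. That gives four azides, `CC(C)N=[N+]=[N-]`, `N#CCN=[N+]=[N-]`, `C=CCN=[N+]=[N-]` and `CN=[N+]=[N-]`, and each of them meets the same terminal alkyne, `C#CCc1cc(F)cc(F)c1`. I keep the isopropyl member in front of me as the template for the labels: `CC(C)[N:6]=[N+:3]=[N-:1].Fc1cc(F)cc(C[C:4]#[CH:9])c1>>CC(C)[n:6]1[n:3][n:1][c:4](Cc2cc(F)cc(F)c2)[cH:9]1`.

Reading it off. N6 is the nitrogen that bears the group, N3 is the central nitrogen of the chain, and N1 is the end nitrogen. As drawn, N3 carries a formal plus and N1 a formal minus. On the alkyne, C9 is the carbon with the hydrogen, and C4 is the carbon attached to the methylene that links to the ring with the two fluorines. Two bonds form in every member, N6-C9 and N1-C4, and nothing is drawn as breaking. The three nitrogens and the two alkyne carbons end up in one five-membered ring, and going round it the atoms are N6, N3, N1, C4, C9, with C9 closing back onto N6. The product of the isopropyl member, `CC(C)[n:6]1[cH:9][c:4](Cc2cc(F)cc(F)c2)[n:1][n:3]1`, shows where everything lands. The varied group stays on N6, the difluorobenzyl group stays on C4, and C9, the ring carbon with the hydrogen, stands between those two atoms. No formal charges remain in the drawn product. Each member is drawn with this one orientation of the two partners.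

What differs, then, is attached directly to a reacting atom: N6 is one end of a new bond, and the varied group is bonded to N6 through a carbon in all four members. Methyl puts a carbon with three hydrogens there. Isopropyl puts a carbon with one hydrogen and two methyl groups there. Cyanomethyl and allyl both put a methylene there, and that methylene carries a multiple bond: the carbon-nitrogen triple bond of the cyano group in one, a carbon-carbon double bond in the other. So, as drawn, there are two pairs. Methyl and isopropyl have a group with single bonds alone. Cyanomethyl and allyl have a multiple bond with one methylene between it and N6. N3, N1 and the whole alkyne partner are drawn identically throughout.

Open questions at this stage. How high is the climb to the transition state in each member? Which members stand side by side in that climb? And what does the reaction energy do from member to member?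

For the energies, energies are given in electronic energy at ωB97M-V/def2-TZVP//B3LYP-D3(BJ)/def2-SVP in the gas phase and a barrier is counted from the separated molecules, unless something else is named.

Taking one member from each pair, the calculation has it that the barrier in electronic energy above the separated molecules at ωB97M-V/def2-TZVP//B3LYP-D3(BJ)/def2-SVP in the gas phase for the isopropyl member, 20.0 kcal/mol, and that for the cyanomethyl member, 19.3 kcal/mol, are about the same. For the other member of each pair, the computed result is that the barrier in electronic energy above the separated molecules at ωB97M-V/def2-TZVP//B3LYP-D3(BJ)/def2-SVP in the gas phase for the methyl member, 20.1 kcal/mol, is higher than that for the allyl member, 19.0 kcal/mol. The whole group of four has a range of 1.1 kcal/mol between the lowest and the highest value of the barrier in electronic energy above the separated molecules at ωB97M-V/def2-TZVP//B3LYP-D3(BJ)/def2-SVP in the gas phase in the series.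

Next quantity: the reaction energy, from the two separate partners to the closed ring. Every member forms the same kind of ring from the same alkyne, and the group on N6 is the one drawn difference. The calculation lines the members up like this: in rising order of the reaction energy in electronic energy between the separate, relaxed molecules of the two sides at ωB97M-V/def2-TZVP//B3LYP-D3(BJ)/def2-SVP in the gas phase: the methyl member, -76.2 kcal/mol, and the allyl member, -76.0 kcal/mol, and the isopropyl member, -75.7 kcal/mol, about the same; the cyanomethyl member, -74.2 kcal/mol.

Now the transition state itself. How far along the path does it lie, how far has each new bond come, and does one of the two bonds run ahead of the other in any member? For all talk of bond change from here on, bond orders are Wiberg bond orders in the IAO basis, at B3LYP-D3(BJ)/def2-SVP.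

On the place along the path, the transition state is early in all four members.

Start with the isopropyl member, from the pair with single bonds alone. In the optimised structure, N6-C9 has made 22% of its change in bond order at the transition state of the isopropyl member, and N1-C4 has made 21% of its change in bond order. The comparison of the two bonds comes out plainly: at the transition state of the isopropyl member, N6-C9 and N1-C4 are about equally far along.

Cyanomethyl next, with its cyano group one methylene away from N6. Here N6-C9 has made 22% of its change in bond order at the transition state of the cyanomethyl member, and N1-C4 has made 22% of its change in bond order. Same question of the two bonds: at the transition state of the cyanomethyl member, N6-C9 and N1-C4 are about equally far along.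

Allyl has the double bond in place of the cyano group. Its computed structure has it that N6-C9 has made 23% of its change in bond order at the transition state of the allyl member, and N1-C4 has made 22% of its change in bond order. Once more the two bonds go side by side: N6-C9 and N1-C4 are about equally far along at the transition state of the allyl member.

Methyl, the group with the fewest atoms as drawn, remains. For the average over its two bonds, the two forming bonds have made 22% of their change in bond order on average at the transition state of the methyl member. Bond by bond, N6-C9 and N1-C4 are about equally far along at the transition state of the methyl member.

How evenly do the two bonds change, put as one number per member? The optimised structures carry a synchronicity of 0.97 at the transition state of the isopropyl member and a synchronicity of 1.00 at the transition state of the cyanomethyl member. The other two carry a synchronicity of 0.97 at the transition state of the allyl member and a synchronicity of 0.98 at the transition state of the methyl member.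

Last, a plain length, for a bond that has to close on the C4 end of the alkyne: how long is the N1-C4 contact in each member? The computed geometries have an N1-C4 distance of 2.21 Å at the transition state of the isopropyl member and an N1-C4 distance of 2.19 Å at the transition state of the cyanomethyl member. The remaining two have an N1-C4 distance of 2.19 Å at the transition state of the allyl member and an N1-C4 distance of 2.20 Å at the transition state of the methyl member.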